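At the saddle point of this step, on which of its two silicon-carbon bonds does the silicon atom have the firmer grip?

Start with the drawing, `CO/[CH:7]=[CH:4]/[CH2:8][SiH2:3]C>>CO[C@H:7]([CH:4]=[CH2:8])[SiH2:3]C`. The step drawn here, read from left to right, is a 1,3-silyl shift of an allylsilane.

Now read the two sides, atom by atom. On the left, Si3 is bonded to C8 and also carries a methyl group and two hydrogens. C8 is a methylene carbon joined to C4, and C4 is double-bonded to C7, which bears the methoxy group and one hydrogen. On the right, Si3 is bonded to C7, the methoxy group has stayed on C7, and C4 and C8 form a vinyl group with a methylene end. So Si3-C7 forms and Si3-C8 breaks, while C8-C4 rises to a double bond and C4-C7 drops to a single bond.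

What does the silicon bridge look like at the saddle point? The optimised structure has lengths of 2.31 Å for Si3-C7 and 2.37 Å for Si3-C8 at the transition state. Set those beside Si3-C8 at 1.90 Å at the reactant end of the path and Si3-C7 at 1.93 Å at the product end of the path.

Lengths are one yardstick, and you need a second one. Here, by bond order is meant the Wiberg bond order in the IAO basis, by charge the IAO charge, at B3LYP-D3(BJ)/def2-SVP. What grip does silicon have on each carbon, then? The saddle point carries an Si3-C7 bond order of 0.27 at the transition state and an Si3-C8 bond order of 0.22. And how far has each bond travelled? Taking each on its own scale, Si3-C7 stands at 30% of its change in bond order, and Si3-C8 stands at 78% of its change in bond order. At the transition state, Si3-C8 is further along than Si3-C7.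

What about the three-carbon chain beneath the silicon? Its two links show a C8-C4 bond order of 1.24 at the transition state and a C4-C7 bond order of 1.26.

Does the migrating silicon keep its charge? Compare a charge of 0.80 e on Si3 at the reactant end of the path with a charge of 0.89 e on Si3 at the transition state. For the receiving carbon, the pair is a charge of 0.05 e on C7 at the reactant end of the path and a charge of -0.06 e on C7 at the transition state.

Where between the two ends does this saddle point lie? The two forming and breaking bonds have made 54% of their change in bond order on average, and this is a central transition state. Does the system pause anywhere along the way? In the calculation, the path runs in one stage.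

Now you can ask about the cost. For the energies, the setting, unless another is named: electronic energy, ωB97M-V/def2-TZVP//B3LYP-D3(BJ)/def2-SVP, the gas phase; a barrier is measured from the minimum at the reactant end of the path. How high is the climb? The calculation gives a barrier of 56.4 kcal/mol at ωB97M-V/def2-TZVP//B3LYP-D3(BJ)/def2-SVP in the gas phase, in electronic energy, above the minimum at the reactant end of the path. And where does the step end? It closes with an 11.7 kcal/mol reaction energy at ωB97M-V/def2-TZVP//B3LYP-D3(BJ)/def2-SVP in the gas phase, in electronic energy, between the minima at the two ends of the path.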